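`CC(=O)O[C:8]([CH:9]=[CH2:7])=[CH2:2].O=C[C:3](Br)=[CH2:4]`

Two new carbon-carbon bonds have to be made, C7-C4 and C2-C3, and all ten members of this series make that same pair. No bond is lost outright. What gives way is bond order: C7-C9 drops to a single bond, C8-C2 drops to a single bond, C4-C3 drops to a single bond, and C9-C8 rises to a double bond. The acetoxy member sets out the whole change: `CC(=O)O[C:8]([CH:9]=[CH2:7])=[CH2:2].O=C[C:3](Br)=[CH2:4]>>CC(=O)O[C:8]1=[CH:9][CH2:7][CH2:4][C@@:3](Br)(C=O)[CH2:2]1`. The reacting atoms form a ring of six atoms, C2, C3, C4, C7, C9 and C8, and the drawn product `CC(=O)O[C:8]1=[CH:9][CH2:7][CH2:4][C@@:3](Br)(C=O)[CH2:2]1` keeps that ring with one double bond in it, between C8 and C9.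

Which parts never vary? One partner is always `[CH2:4]=[C:3](Br)C=O`. Its C4 is a methylene end, and its C3 carries the bromine and the aldehyde group. The other partner always has a four-carbon chain, C2, C8, C9 and C7, with a methylene end at C2 and another at C7. In every product, C3 has become a ring carbon bonded to bromine, to the aldehyde carbon, to C2 and to C4.

What differs, then? One group, and it stands on C8, as `[CH2:7]=[CH:9][C:8](=[CH2:2])C` and `[CH2:7]=[CH:9][C:8](=[CH2:2])OC` show side by side. C8 is an inner carbon of the chain, bonded to C2 and to C9. It forms no new bond itself. Its neighbour C2 is one end of C2-C3, and C7 lies beyond C9, on the far side of the chain. In the product the group sits on a carbon of the ring double bond.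

How can ten such groups be sorted? Ring size sorts nothing: it is six in every member. The atom that joins the group to C8 does sort them, into four sets. Carbon joins the methyl, ethyl, cyclopropyl and trifluoromethyl groups. Oxygen joins the methoxy and acetoxy groups. Sulfur joins the methylsulfonyl group. The fluoro, chloro and bromo members put a halogen straight on C8.

Inside the sets the drawings differ again. The cyclopropyl group, in `[CH2:7]=[CH:9][C:8](=[CH2:2])C1CC1`, brings a three-membered ring to C8, and the trifluoromethyl group, in `C=CC(=C)C(F)(F)F`, has three fluorines on its carbon. The oxygen of the methoxy group carries a methyl group, whereas the oxygen of `C=CC(=C)OC(C)=O` carries an acetyl group. The sulfur of `C=CC(=C)S(C)(=O)=O` bears two oxygens and a methyl group.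

How high is the barrier for each member, then, and do members of one set stay close? Now for energies: what follows is electronic energy at ωB97M-V/def2-TZVP on geometries from B3LYP-D3(BJ)/def2-SVP in the gas phase wherever nothing else is named, with each barrier counted from the separated molecules. The members are compared by their exo transition states, and the endo ones are left out. Take the acetoxy and trifluoromethyl members, from two different sets, where the calculation finds that the barrier in electronic energy above the separated molecules at ωB97M-V/def2-TZVP//B3LYP-D3(BJ)/def2-SVP in the gas phase for the trifluoromethyl member, 15.8 kcal/mol, is lower than that for the acetoxy member, 17.0 kcal/mol. The sulfur member and a halogen member make the next pair: the barrier in electronic energy above the separated molecules at ωB97M-V/def2-TZVP//B3LYP-D3(BJ)/def2-SVP in the gas phase for the methylsulfonyl member, 14.8 kcal/mol, is lower than that for the fluoro member, 18.3 kcal/mol. Inside the carbon set, the barrier in electronic energy above the separated molecules at ωB97M-V/def2-TZVP//B3LYP-D3(BJ)/def2-SVP in the gas phase for the methyl member, 17.0 kcal/mol, and that for the cyclopropyl member, 16.0 kcal/mol, are about the same. Oxygen meets halogen in the following pair, and there the barrier in electronic energy above the separated molecules at ωB97M-V/def2-TZVP//B3LYP-D3(BJ)/def2-SVP in the gas phase for the methoxy member, 18.0 kcal/mol, and that for the bromo member, 17.5 kcal/mol, are about the same. The remaining pair puts a carbon group beside a halogen: the barrier in electronic energy above the separated molecules at ωB97M-V/def2-TZVP//B3LYP-D3(BJ)/def2-SVP in the gas phase for the chloro member, 17.6 kcal/mol, is higher than that for the ethyl member, 16.2 kcal/mol. Over all ten members the spread comes to a range of 3.5 kcal/mol between the lowest and the highest value of the barrier in electronic energy above the separated molecules at ωB97M-V/def2-TZVP//B3LYP-D3(BJ)/def2-SVP in the gas phase in the series. Beside it stands a range of 3.5 kcal/mol between the lowest and the highest value of the barrier in electronic energy above the separated molecules at B3LYP-D3(BJ)/def2-SVP in the gas phase in the series.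

How far has the reaction come at the saddle point? Here the bond orders are of Wiberg's kind, in the IAO basis, at B3LYP-D3(BJ)/def2-SVP. The transition state is early in all ten members. Two members give the share in figures: the two forming bonds have made 35% of their change in bond order on average at the transition state of the methoxy member, and the two forming bonds have made 33% of their change in bond order on average at the transition state of the trifluoromethyl member.

Which of the two new bonds has come further? C7-C4 is further along than C2-C3 at the transition state of the methylsulfonyl member, and C7-C4 is further along than C2-C3 at the transition state of the fluoro member. How evenly do the bonds change in these two? The optimised structures carry a synchronicity of 0.64 at the transition state of the methylsulfonyl member and a synchronicity of 0.55 at the transition state of the fluoro member.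

What do the two distances look like across the whole series? Take them set by set. The three groups built of carbon and hydrogen alone give lengths of 2.01 Å for C7-C4 and 2.63 Å for C2-C3 at the transition state of the methyl member, lengths of 2.02 Å for C7-C4 and 2.62 Å for C2-C3 at the transition state of the ethyl member and lengths of 2.04 Å for C7-C4 and 2.63 Å for C2-C3 at the transition state of the cyclopropyl member. With the remaining carbon group and the sulfur group on C8, the computed structures have lengths of 2.05 Å for C7-C4 and 2.58 Å for C2-C3 at the transition state of the trifluoromethyl member and lengths of 2.06 Å for C7-C4 and 2.56 Å for C2-C3 at the transition state of the methylsulfonyl member. The oxygen set has lengths of 1.97 Å for C7-C4 and 2.66 Å for C2-C3 at the transition state of the methoxy member and lengths of 2.01 Å for C7-C4 and 2.61 Å for C2-C3 at the transition state of the acetoxy member. The halogen set has lengths of 1.99 Å for C7-C4 and 2.68 Å for C2-C3 at the transition state of the fluoro member, lengths of 2.02 Å for C7-C4 and 2.63 Å for C2-C3 at the transition state of the chloro member and lengths of 2.02 Å for C7-C4 and 2.63 Å for C2-C3 at the transition state of the bromo member.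

Does the C7-C4 distance at the transition state go along with the barrier?

Among the ten members, in every pair that differs in both, the lower barrier in electronic energy above the separated molecules at ωB97M-V/def2-TZVP//B3LYP-D3(BJ)/def2-SVP in the gas phase goes with the longer C7-C4 distance at the transition state; in ten further pairs the barrier differs though that distance does not.

And the C2-C3 distance at the transition state?

Among the ten members, in every pair that differs in both, the lower barrier in electronic energy above the separated molecules at ωB97M-V/def2-TZVP//B3LYP-D3(BJ)/def2-SVP in the gas phase goes with the shorter C2-C3 distance at the transition state; in six further pairs the barrier differs though that distance does not.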